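What sits on the reacting atoms of `C[C:8](C)=[CH2:7].[H]/N=[CH:2]/[NH2:3]>>C[CH:8](C)[CH3:7].N=[C:2]=[NH:3]`? In isobutene, C8 carries two methyl groups and C7 is a methylene end, the two joined by a double bond. In formamidine, C2 carries H2, an imine nitrogen with its own hydrogen, and the amino nitrogen N3, which carries H3 and one further hydrogen.

In this step, as in every member of its class, two carbon-hydrogen bonds form, a carbon-hydrogen bond breaks, a hydrogen-nitrogen bond breaks, a carbon-nitrogen single bond becomes a double bond and a carbon-carbon double bond becomes a single bond; the members are steps that start from two molecules, all from a public data set and recomputed here. The sorting looks at the changing bonds and at which of them share an atom, at nothing beyond in the molecules; the members hold up to 10 non-hydrogen atoms.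

Which hydrogen ends on which carbon? Both hydrogens that change place come from formamidine. C2-H2 breaks and C7-H2 forms, which gives the methylene end the hydrogen from carbon. N3-H3 breaks and C8-H3 forms, which gives the carbon with the two methyl groups the hydrogen from nitrogen.

What happens to the bonds between the heavy atoms? N3-C2 rises to a double bond, and C8-C7 drops to a single bond.

How do the reacting atoms stand at the saddle point? C7, H2, C2, N3, H3 and C8 form a ring of six atoms there.

What is new in the products? In isobutane C7 is a methyl carbon and C8 bears the former H3 beside its two methyl groups, while in carbodiimide C2 stands between two carbon-nitrogen double bonds.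

On geometries from B3LYP-D3(BJ)/def2-SVP throughout: electronic energies in the gas phase, with barriers from the separated molecules.

Between B3LYP/def2-SVP and B3LYP-D3(BJ)/def2-SVP this step's barrier moves by -4.6 kcal/mol: from 52.8 kcal/mol to 48.2 kcal/mol. Eight of ten of the 62 steps of its class computed alike show a move between -6.9 kcal/mol and -4.6 kcal/mol, with a median of -5.6 kcal/mol: this step lies at the upper edge of that span. A next step of this class computed alike: its barrier at B3LYP/def2-SVP plus the class's median, give or take 1.3 kcal/mol, is what to expect at B3LYP-D3(BJ)/def2-SVP: it held in eight of ten or more of these steps. This step's own barriers, 52.8 kcal/mol at B3LYP/def2-SVP and 48.2 kcal/mol at B3LYP-D3(BJ)/def2-SVP, differ by 4.6 kcal/mol; the sum with the median, 47.2 kcal/mol, is 1.0 kcal/mol off, within the allowance. This step belongs to the 62 steps counted. This step's barrier is better taken from ωB97M-V/def2-TZVP, which on the same geometries gives 60.4 kcal/mol.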